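`C[C@@H:2]([OH:9])[C@@H:1](N)[O:6]O`

What do two kinds of calculation give for the barrier of this step, and what do I allow for on a next step of its class?

Begin with the drawing, where C1 carries an amino group and a hydroperoxy group and its neighbour C2 carries a hydroxyl group and a methyl group: `C[C@@H:2]([OH:9])[C@@H:1](N)[O:6]O>>C[C@H:2]([O:6]O)[C@H:1](N)[OH:9]`. What changes in this step is this: two carbon-oxygen bonds form and two carbon-oxygen bonds break; the class of this step holds steps that start from one molecule, taken from two public data sets and computed anew, that share one pattern of such changes with it. The class takes in which changing bonds share an atom and leaves out all else in a structure; in size the members go up to 9 non-hydrogen atoms.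

Now take the molecule slowly. The reactant is an open chain of three carbons, with the methyl carbon at one end, C2 in the middle and C1 at the other end. C1 and C2 each also bear one hydrogen, and each is a stereocentre as drawn. O9 is the hydroxyl oxygen on C2. O6 is the oxygen of the hydroperoxy group that is bonded to C1, and the outer oxygen of that group bears its hydrogen. Four bonds change, all among these four atoms: C1-O6 breaks and C2-O9 breaks, while C1-O9 forms and C2-O6 forms. At the saddle point C1, C2, O6 and O9 make up a ring of four atoms. In the product, the new C1-O9 bond gives C1 a hydroxyl group beside its amino group, and the new C2-O6 bond gives C2 a hydroperoxy group beside its methyl group.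

The geometries come from B3LYP-D3(BJ)/def2-SVP; the barriers, electronic energies in the gas phase, count from the minimum at the reactant end of the path. The barrier of this step: 78.8 kcal/mol at M06-2X/def2-TZVP; 73.7 kcal/mol at ωB97M-V/def2-TZVP; the move, -5.1 kcal/mol. Its class, 127 steps computed alike, has a median of -5.4 kcal/mol for that change, with eight of ten from -6.3 kcal/mol to -3.8 kcal/mol: this step lies inside that span. For a next step computed alike expect the barrier at ωB97M-V/def2-TZVP within 1.6 kcal/mol of its barrier at M06-2X/def2-TZVP plus the class's median: it held in eight of ten or more of these steps. Two distances for this step: 5.1 kcal/mol between its barriers at M06-2X/def2-TZVP and at ωB97M-V/def2-TZVP as they stand, 0.3 kcal/mol once the median is added (73.4 kcal/mol): the latter is within the allowance. The 127 steps counted include this step.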